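A: In `Cl/[CH:9]=[CH:1]\[CH2:8][O:4][CH:3]=[CH2:6]>>Cl[C@H:9]([CH2:6][CH:3]=[O:4])[CH:1]=[CH2:8]`, C6-C9 has to form and O4-C8 has to break.

B: Where do those four atoms stand in the reactant `C=COC/C=C\Cl`?

A: It is an allyl vinyl ether with a chlorine on C9. O4 is bonded to two carbons: C3, which is double-bonded to the methylene end C6, and C8, a methylene joined to C1. C1 is double-bonded to C9, and C9 bears the chlorine.

B: So the chain runs C6, C3, O4, C8, C1, C9, six atoms with C6 and C9 at its two ends?

A: Yes, and the new bond joins those two ends while the bond at the middle of the chain is lost. As drawn, the chlorine and C8 stand on the same side of the C1-C9 double bond.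

B: What happens to the double bonds?

A: C3-O4 rises to a double bond and C6-C3 drops to a single bond. On the other side of the chain, C8-C1 rises to a double bond and C1-C9 drops to a single bond.

B: Which gives `C=C[C@H](Cl)CC=O`, then.

A: Right. C3 and O4 are now the aldehyde group, and C6 is a methylene linking C3 to C9. C1 and C8 form a vinyl group on C9. C9 carries hydrogen, chlorine, C6 and C1, four different groups, so it is a stereocentre, drawn with one configuration.

B: What shape do the reacting atoms take on the way there?

A: At the transition state they form a ring of six atoms, a chair.

B: And how high is that saddle point?

A: Energies are electronic, at B3LYP-D3(BJ)/def2-SVP; the barrier is counted from the minimum at the reactant end of the path; each number in a solvent rests on single points at the gas-phase geometries and is set against the gas phase; 0.5 kcal/mol or less counts as about the same. For this rearrangement the calculation finds a barrier of 28.9 kcal/mol in the gas phase.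

B: With the conductor-like model, acetonitrile lowers the barrier by 0.7 kcal/mol; toluene lowers it by 0.3 kcal/mol: the second counts as about the same as in the gas phase.

A: With SMD, acetonitrile lowers the barrier by 0.8 kcal/mol; toluene lowers it by 0.8 kcal/mol.

B: For each solvent the two continuum models, the conductor-like one and SMD, give barriers within 0.5 kcal/mol of each other.

A: By charge is meant the IAO charge. The labelled atoms, as drawn, are C6, C3, O4, C8, C1 and C9, and at them C6-C9 forms, O4-C8 breaks, C3-O4 and C8-C1 rise to double bonds, and C6-C3 and C1-C9 drop to single bonds.

B: Signs aside, the labelled atoms bear 0.18 e more charge at the transition state than at the reactant end of the path.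

A: Take 100 steps computed alike whose labelled atoms bear over 0.10 e more charge, signs aside, at the transition state: acetonitrile in the conductor-like model lowers the barrier in 64 of them, leaves it about the same in 20 and raises it in 16; this step is among the 64 with the lower barrier; in SMD acetonitrile lowers this step's barrier.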